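Let us start with what is drawn on the board. One molecule is `[CH2:8]=[CH2:3]`, two methylene ends joined by a double bond and nothing else on them. The other is `N[CH:2](N)[CH3:7]`: C2 carries two amino groups, the hydrogen H2 and the neighbouring carbon C7, and C7 is a methyl carbon, one of whose hydrogens we call H7. On the product side we have `[CH3:3][CH3:8]` and `N[C:2](N)=[CH2:7]`.

Reading across the arrow, the bookkeeping is plain. H2-C2 breaks and H7-C7 breaks. C8-H2 forms and C3-H7 forms. C2-C7 rises to a double bond, with both amino groups still on C2. C3-C8 drops to a single bond. So two hydrogens on adjacent carbons pass to the two ends of the alkene, in the same step. At the saddle point the reacting atoms C2, H2, C8, C3, H7 and C7 form a ring of six atoms.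

The saddle point and the minima on both sides are optimised at B3LYP-D3(BJ)/def2-SVP; every other level is a single point on those structures. What do we want to know? How high is the barrier at the geometry's own level, what does each other level give for it, and what does each give for the reaction energy?

We need a convention for the energies: barriers are counted from the separated molecules; unless something else is named they are given in electronic energy, in the gas phase, at B3LYP-D3(BJ)/def2-SVP. At the geometry's own level we get a barrier in electronic energy above the separated molecules at B3LYP-D3(BJ)/def2-SVP in the gas phase that comes to 41.6 kcal/mol. Beside it stands a reaction energy in electronic energy between the separate, relaxed molecules of the two sides at B3LYP-D3(BJ)/def2-SVP in the gas phase that comes to -15.6 kcal/mol.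

Next we leave out the dispersion term and keep everything else, and obtain a barrier in electronic energy above the separated molecules at B3LYP/def2-SVP//B3LYP-D3(BJ)/def2-SVP in the gas phase that comes to 46.1 kcal/mol. Put as a shift, at B3LYP-D3(BJ)/def2-SVP, in electronic energy, the D3(BJ) dispersion term lowers the barrier, counted from the separated molecules, by 4.5 kcal/mol. For the two sides of the arrow there is a reaction energy in electronic energy between the separate, relaxed molecules of the two sides at B3LYP/def2-SVP//B3LYP-D3(BJ)/def2-SVP in the gas phase that comes to -16.0 kcal/mol.

Now the next name on our list, where the single points yield a barrier in electronic energy above the separated molecules at M06-2X/def2-TZVP//B3LYP-D3(BJ)/def2-SVP in the gas phase that comes to 51.0 kcal/mol. Against the geometry's own level, going from B3LYP-D3(BJ)/def2-SVP to M06-2X/def2-TZVP//B3LYP-D3(BJ)/def2-SVP, in electronic energy in the gas phase, raises the barrier, counted from the separated molecules, by 9.4 kcal/mol. With it comes a reaction energy in electronic energy between the separate, relaxed molecules of the two sides at M06-2X/def2-TZVP//B3LYP-D3(BJ)/def2-SVP in the gas phase that comes to -13.6 kcal/mol.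

One name remains, and its single points return a barrier in electronic energy above the separated molecules at ωB97M-V/def2-TZVP//B3LYP-D3(BJ)/def2-SVP in the gas phase that comes to 51.9 kcal/mol. Here we also have a reaction energy in electronic energy between the separate, relaxed molecules of the two sides at ωB97M-V/def2-TZVP//B3LYP-D3(BJ)/def2-SVP in the gas phase that comes to -13.2 kcal/mol. As for the shift, going from B3LYP-D3(BJ)/def2-SVP to ωB97M-V/def2-TZVP//B3LYP-D3(BJ)/def2-SVP, in electronic energy in the gas phase, raises the barrier, counted from the separated molecules, by 10.3 kcal/mol.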